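`N[C:5](N)=[N:3]C[CH:8]=[O:7]`

What sits at the reacting atoms? C5 bears two amino groups and a double bond to N3; N3 is tied through a methylene group to C8, the aldehyde carbon, which bears one hydrogen and a double bond to O7. The whole step is drawn as `N[C:5](N)=[N:3]C[CH:8]=[O:7]>>N[C:5]1(N)[O:7][C@H:8]2C[N:3]21`. The steps classed with this one are steps that start from one molecule, taken from two public data sets and computed anew; they share one pattern of bonds with it: a carbon-nitrogen bond forms, a carbon-oxygen bond forms, a carbon-nitrogen double bond becomes a single bond and a carbon-oxygen double bond becomes a single bond. Membership goes by the changing bonds and by which of them share an atom, not by what else the molecule bears; the largest member has 8 non-hydrogen atoms.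

Which bonds change, and between which atoms? C8-N3 forms, joining the aldehyde carbon to the nitrogen two bonds away from it. C5-O7 forms, joining the carbon with the amino groups to the aldehyde oxygen. C8-O7 drops to a single bond, and C5-N3 drops to a single bond. At the saddle point C5, N3, C8 and O7 form a ring of four atoms.

What is new in the product `N[C:5]1(N)[O:7][C@H:8]2C[N:3]21`? It has two rings that share the C8-N3 bond: a three-membered ring of N3, C8 and the methylene carbon, and a four-membered ring of C5, O7, C8 and N3. C5 now bears two amino groups, O7 and N3; C8 bears O7, N3, the methylene carbon and its hydrogen; N3 is bonded to three carbons; O7 bridges C5 and C8.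

On geometries from B3LYP-D3(BJ)/def2-SVP throughout: electronic energies in the gas phase, with barriers from the minimum at the reactant end of the path.

54.4 kcal/mol at B3LYP-D3(BJ)/def2-SVP, 50.6 kcal/mol at ωB97M-V/def2-TZVP: this step's barrier moves by -3.8 kcal/mol between the two. Among the 36 steps of its class computed alike the median move is -4.5 kcal/mol; between -8.3 kcal/mol and -3.0 kcal/mol lie eight of ten: this step lies inside that span.

A next step of this class computed alike: its barrier at B3LYP-D3(BJ)/def2-SVP plus the class's median, give or take 3.8 kcal/mol, is what to expect at ωB97M-V/def2-TZVP: it held in eight of ten or more of these steps. If nothing is added, this step's barrier at B3LYP-D3(BJ)/def2-SVP is 3.8 kcal/mol off the one at ωB97M-V/def2-TZVP; with the median added the sum reads 49.9 kcal/mol and misses by 0.7 kcal/mol: within the allowance. This step belongs to the 36 steps counted.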